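`COC(=O)[C@@:3]12[C@H](C(=O)C(F)(F)F)C[C@@H:9]([CH:4]=[CH:2]1)[O:1][C:8]2=O`

This case opens with a bicyclic lactone whose two bridgeheads are the reacting carbons C3 and C9. C3 carries the ester group and has three further neighbours: the lactone carbonyl carbon C8, the alkene carbon C2, and the ring carbon that bears the trifluoroacetyl group. That ring carbon is joined through a methylene group to C9. C9 carries O1 and one hydrogen, and its remaining ring neighbour is the alkene carbon C4. O1 is bonded to C8, so C8 and O1 form a bridge between C3 and C9, and C2 and C4 form a second bridge, with a double bond between them.

The step as drawn is `COC(=O)[C@@:3]12[C@H](C(=O)C(F)(F)F)C[C@@H:9]([CH:4]=[CH:2]1)[O:1][C:8]2=O>>COC(=O)[C:3]1=[CH:2][CH:4]=[CH:9]C[C@H]1C(=O)C(F)(F)F.O=[C:8]=[O:1]`. The step drawn here, read from left to right, is a retro-Diels-Alder loss of carbon dioxide from the bicyclic adduct of a 2-pyrone and an alkene.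

Two bonds break, C3-C8 and C9-O1, and C8 and O1 leave as carbon dioxide, in which O1-C8 gains double-bond character. In the remaining ring, C3-C2 rises to a double bond, C4-C9 rises to a double bond, and C2-C4 drops to a single bond. The ester group stays on C3, and the trifluoroacetyl group stays on its ring carbon, which the drawn bond changes leave untouched. The drawing says nothing about the energy of this change, nor about where along the path the transition state stands.

What follows is electronic energy at B3LYP-D3(BJ)/def2-SVP in the gas phase wherever nothing else is named, with each barrier counted from the minimum at the reactant end of the path, and the charges are IAO charges and the bond orders are of Wiberg's kind, in the IAO basis.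

C3-C8 and C9-O1 are the two bonds to look at on the climb: at 23% of the stretch of the path in which the bonds change the electronic energy at B3LYP-D3(BJ)/def2-SVP in the gas phase is 18.5 kcal/mol above the minimum at the reactant end of the path, with C3-C8 at 1.65 Å (bond order 0.80), C9-O1 at 1.83 Å (0.66). Where does the transition state lie? The transition state comes at 50% of the stretch of the path in which the bonds change, and judged by how far the bond changes have come, the transition state is central. How high is it? The calculation finds a barrier of 28.8 kcal/mol in electronic energy above the minimum at the reactant end of the path at B3LYP-D3(BJ)/def2-SVP in the gas phase, and beside it stands a barrier of 35.8 kcal/mol in electronic energy above the minimum at the reactant end of the path at ωB97M-V/def2-TZVP//B3LYP-D3(BJ)/def2-SVP in the gas phase. The path runs in one stage. The transition state has the s-trans shape: the non-reacting carbonyl group on C3 has its oxygen on the side of its bond to C3 away from the forming double bond C3-C2.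

Beyond the transition state, C3-C8 and C9-O1 are again the bonds to look at: at 99% of the stretch of the path in which the bonds change the electronic energy at B3LYP-D3(BJ)/def2-SVP in the gas phase is 5.5 kcal/mol above the minimum at the reactant end of the path, with C3-C8 at 2.42 Å (bond order 0.07), C9-O1 at 2.38 Å (0.03). The point at 99% of that stretch is not the path's end: its energy stands 23.2 kcal/mol above the minimum at the product end of the path. The step comes with a -17.7 kcal/mol reaction energy in electronic energy between the minima at the two ends of the path at B3LYP-D3(BJ)/def2-SVP in the gas phase.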